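As drawn, `CC(=O)[CH2:9][Br:8]` carries its bromine, Br8, on a methylene carbon, C9, whose other neighbour is the carbonyl carbon of a methyl ketone. The partner is a bare anion, `[F-:1]`. In going to `CC(=O)[CH2:9][F:1]` and `[Br-:8]`, F1-C9 forms and C9-Br8 breaks, and the negative charge passes from fluorine to bromine.

From these structures the forecaster reasoned that the neighbouring carbonyl group would spread the negative charge building up at the saddle point. It thought that the leaving group should depart easily and that the unencumbered anion should attack readily. The forecaster argued that the continuum would still stabilise the concentrated charge of the free anion against the spread-out charge of the saddle point, so that a positive barrier should remain. For the reaction energy the forecaster expected the stronger new bond to carbon to give a release of energy, which it thought would be partly offset by the better stabilisation of the smaller anion.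

A convention is needed before any number is quoted: energies are given in electronic energy at ωB97M-V/def2-TZVP//B3LYP-D3(BJ)/ma-def2-SVP (with p functions on hydrogen) in a conductor-like polarizable continuum model of acetonitrile, unless something else is named, and a barrier is counted from the separated molecules; the geometries were optimised in that medium too. For this saddle point the calculation finds a barrier of -0.1 kcal/mol in electronic energy above the separated molecules at ωB97M-V/def2-TZVP//B3LYP-D3(BJ)/ma-def2-SVP (with p functions on hydrogen) in a conductor-like polarizable continuum model of acetonitrile. On the height of the step, the blind forecast of 10.0 kcal/mol for the barrier in electronic energy above the separated molecules at ωB97M-V/def2-TZVP//B3LYP-D3(BJ)/ma-def2-SVP (with p functions on hydrogen) in a conductor-like polarizable continuum model of acetonitrile was 10.1 kcal/mol too high. Across the step the two sides are separated by a reaction energy of -31.2 kcal/mol in electronic energy between the separate, relaxed molecules of the two sides at ωB97M-V/def2-TZVP//B3LYP-D3(BJ)/ma-def2-SVP (with p functions on hydrogen) in a conductor-like polarizable continuum model of acetonitrile. The blind forecast of -18.0 kcal/mol for the reaction energy in electronic energy between the separate, relaxed molecules of the two sides at ωB97M-V/def2-TZVP//B3LYP-D3(BJ)/ma-def2-SVP (with p functions on hydrogen) in a conductor-like polarizable continuum model of acetonitrile was 13.2 kcal/mol too high.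

The same saddle point can be quoted in other kinds of energy. As the vibrational corrections are added, going from electronic energy to electronic energy with zero-point energy at B3LYP-D3(BJ)/ma-def2-SVP (with p functions on hydrogen) in a conductor-like polarizable continuum model of acetonitrile moves the barrier, counted from the separated molecules, by 0.0 kcal/mol, which counts as about the same. Going from electronic energy to enthalpy at B3LYP-D3(BJ)/ma-def2-SVP (with p functions on hydrogen) in a conductor-like polarizable continuum model of acetonitrile moves the barrier, counted from the separated molecules, by 0.5 kcal/mol, which counts as about the same. The free energy of activation is the difference in free energy between the saddle point and the chosen starting point, thermal and entropic terms included. Quoted in that way, the step has a barrier of 6.7 kcal/mol in free energy (harmonic, 1 atm) above the separated molecules at ωB97M-V/def2-TZVP//B3LYP-D3(BJ)/ma-def2-SVP (with p functions on hydrogen) in a conductor-like polarizable continuum model of acetonitrile. With the other treatment of the soft vibrations it becomes a barrier of 7.1 kcal/mol in free energy (low modes after Grimme, 1 atm) above the separated molecules at ωB97M-V/def2-TZVP//B3LYP-D3(BJ)/ma-def2-SVP (with p functions on hydrogen) in a conductor-like polarizable continuum model of acetonitrile. A change of standard state leaves a barrier of 4.8 kcal/mol in free energy (harmonic, 1 M) above the separated molecules at ωB97M-V/def2-TZVP//B3LYP-D3(BJ)/ma-def2-SVP (with p functions on hydrogen) in a conductor-like polarizable continuum model of acetonitrile, and both changes applied at once leave a barrier of 5.2 kcal/mol in free energy (low modes after Grimme, 1 M) above the separated molecules at ωB97M-V/def2-TZVP//B3LYP-D3(BJ)/ma-def2-SVP (with p functions on hydrogen) in a conductor-like polarizable continuum model of acetonitrile.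

There remains the choice of method on fixed geometries: the barrier in electronic energy above the separated molecules in a conductor-like polarizable continuum model of acetonitrile, always with the saddle point and the minima on both sides as optimised at B3LYP-D3(BJ)/ma-def2-SVP (with p functions on hydrogen), comes to 4.6 kcal/mol at B3LYP-D3(BJ)/ma-def2-SVP (with p functions on hydrogen), -0.8 kcal/mol at PBE0-D3(BJ)/def2-TZVP, 2.8 kcal/mol at ωB97X-D/def2-TZVP and -0.1 kcal/mol at ωB97M-V/def2-TZVP.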